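In `[H]/[N:1]=[C:4](\C)[CH:5](C)[CH:9](C)[NH:8]N` the imine nitrogen N1 is doubly bonded to C4, which also bears a methyl group. C4 is joined to C5, a carbon with one hydrogen and one methyl group, and C5 is joined to C9, again a carbon with one hydrogen and one methyl group. C9 carries N8, the inner nitrogen of a hydrazine unit, which holds H8 and a terminal amino group. Read along the chain, the atoms N1, C4, C5, C9, N8 and H8 stand in an unbroken sequence, so H8 can reach N1 by closing that sequence on itself. At the saddle point the reacting atoms form a ring of six atoms. Within it N1-H8 forms, H8-N8 breaks and C5-C9 breaks. C9-N8 rises to a double bond, C4-C5 rises to a double bond, and C4-N1 drops to a single bond. The molecule is thereby split into two fragments, the hydrazone `C/C=N\N` and the enamine `C/C=C(/C)N`.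

The saddle point and the minima on both sides of it were optimised at B3LYP-D3(BJ)/def2-SVP; the two other levels are single points on those structures. How high is the barrier of this fragmentation, and by how much does the number differ between the three levels? What does the same change of level do to the reaction energy? For the convention, barriers are counted from the minimum at the reactant end of the path; unless something else is named they are given in electronic energy, in the gas phase, at B3LYP-D3(BJ)/def2-SVP.

The shifts come before the barriers themselves. For the barrier of this step, going from B3LYP-D3(BJ)/def2-SVP to M06-2X/def2-TZVP//B3LYP-D3(BJ)/def2-SVP, in electronic energy in the gas phase, raises the barrier, counted from the minimum at the reactant end of the path, by 5.9 kcal/mol. With the third level in place of the second, going from B3LYP-D3(BJ)/def2-SVP to ωB97M-V/def2-TZVP//B3LYP-D3(BJ)/def2-SVP, in electronic energy in the gas phase, raises the barrier, counted from the minimum at the reactant end of the path, by 7.7 kcal/mol.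

For the breaking of C5-C9 with transfer of H8, the geometry's own level yields a barrier of 34.8 kcal/mol in electronic energy above the minimum at the reactant end of the path at B3LYP-D3(BJ)/def2-SVP in the gas phase. The single points on the same structures give a barrier of 40.7 kcal/mol in electronic energy above the minimum at the reactant end of the path at M06-2X/def2-TZVP//B3LYP-D3(BJ)/def2-SVP in the gas phase. The remaining single points give a barrier of 42.5 kcal/mol in electronic energy above the minimum at the reactant end of the path at ωB97M-V/def2-TZVP//B3LYP-D3(BJ)/def2-SVP in the gas phase.

The energy of the two fragments against the starting molecule is taken in the same order of levels. The optimisation itself leads to a reaction energy of 3.7 kcal/mol in electronic energy between the minima at the two ends of the path at B3LYP-D3(BJ)/def2-SVP in the gas phase. Next stands a reaction energy of 6.1 kcal/mol in electronic energy between the minima at the two ends of the path at M06-2X/def2-TZVP//B3LYP-D3(BJ)/def2-SVP in the gas phase. The series closes with a reaction energy of 7.3 kcal/mol in electronic energy between the minima at the two ends of the path at ωB97M-V/def2-TZVP//B3LYP-D3(BJ)/def2-SVP in the gas phase.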